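`C/[N:8]=[N+:6](\C)[N-:1]C(=O)C(F)(F)F.c1coc([C:2]#[CH:4])n1`

Look at what is drawn on the two alkynes. The partner `C/[N:8]=[N+:6](\C)[N-:1]C(=O)C(F)(F)F` is the same in both reactions: a chain of three nitrogens with a trifluoroacetyl group on N1 and methyl groups on N6 and N8. What changes, then? You change the group on C2 and nothing else. In one member C2 carries an oxazol-2-yl ring, as in `[CH:4]#[C:2]c1ncco1`. In the other it carries a methoxymethyl group, as in `[CH:4]#[C:2]COC`. C2 is itself a reacting atom, the carbon where N1-C2 forms, while the terminal carbon C4 bears a hydrogen in both members and takes N8.

What should such a change do? The forecaster reasoned that the saturated carbon of the methoxymethyl group would stay out of conjugation with the triple bond. The forecaster expected the oxazol-2-yl ring to lower the alkyne's empty orbital through conjugation. It reasoned that charge developing at C2 would spread into that ring. The forecaster assumed that the nitrogen chain would act as the electron-rich partner. An alkyne conjugated to an acceptor should then react faster. The forecaster concluded that the oxazol-2-yl member would have the lower barrier, and it guessed a definite gap between the two.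

One convention for the energies: barriers are counted from the separated molecules; unless something else is named they are given in electronic energy, in the gas phase, at ωB97M-V/def2-TZVP//B3LYP-D3(BJ)/def2-SVP. Take the direction of the change: the blind forecast that the oxazol-2-yl member would have the lower barrier does not hold: the barrier in electronic energy above the separated molecules at ωB97M-V/def2-TZVP//B3LYP-D3(BJ)/def2-SVP in the gas phase for the oxazol-2-yl member, 12.1 kcal/mol, is higher than that for the methoxymethyl member, 10.1 kcal/mol. Now the size: the blind forecast of 2.0 kcal/mol for the gap by which the oxazol-2-yl member would lie below the other, both barriers taken in electronic energy above the separated molecules at ωB97M-V/def2-TZVP//B3LYP-D3(BJ)/def2-SVP in the gas phase, came out 4.0 kcal/mol too large. In the calculation, the barrier in electronic energy above the separated molecules at ωB97M-V/def2-TZVP//B3LYP-D3(BJ)/def2-SVP in the gas phase of the oxazol-2-yl member lies 2.0 kcal/mol above that of the methoxymethyl member.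

Now look at each transition state. The group you changed stands on C2. The next bond to ask about is N1-C2. How long is it at each saddle point? N1-C2 at the transition state of the oxazol-2-yl member, 2.37 Å, is longer than that bond at the transition state of the methoxymethyl member, 2.25 Å. And the bond at the terminal carbon? N8-C4 at the transition state of the oxazol-2-yl member, 1.99 Å, is shorter than that bond at the transition state of the methoxymethyl member, 2.07 Å. Read each member on its own as well. In the one, N8-C4 at the transition state of the oxazol-2-yl member, 1.99 Å, is shorter than N1-C2, 2.37 Å. In the other, N1-C2 at the transition state of the methoxymethyl member, 2.25 Å, is longer than N8-C4, 2.07 Å.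

How evenly do the two new bonds change, and how far have they come? The bond orders are of Wiberg's kind, in the IAO basis, at B3LYP-D3(BJ)/def2-SVP. On evenness, the synchronicity at the transition state of the oxazol-2-yl member, 0.76, is smaller than that at the transition state of the methoxymethyl member, 0.88. On distance travelled, the mean share of their change in bond order that the two forming bonds have made at the transition state of the methoxymethyl member, 30%, and that at the transition state of the oxazol-2-yl member, 28%, are about the same. Where on the path does that place the saddle point? The transition state is early in both members.

Where does the step end, you may ask? The reaction energy in electronic energy between the separate, relaxed molecules of the two sides at ωB97M-V/def2-TZVP//B3LYP-D3(BJ)/def2-SVP in the gas phase for the methoxymethyl member, -63.3 kcal/mol, and that for the oxazol-2-yl member, -64.0 kcal/mol, are about the same. One more pair of barriers belongs here: the barrier in electronic energy above the separated molecules at B3LYP-D3(BJ)/def2-SVP in the gas phase for the methoxymethyl member, 3.5 kcal/mol, is lower than that for the oxazol-2-yl member, 5.7 kcal/mol.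

Does the N1-C2 distance at the transition state go along with the barrier here?

In this pair the lower barrier in electronic energy above the separated molecules at ωB97M-V/def2-TZVP//B3LYP-D3(BJ)/def2-SVP in the gas phase goes with the shorter N1-C2 distance at the transition state.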